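The forecaster looked at `FC(F)(F)[C:3]([CH2:7][C:1](=[O:4])[O-:2])=[O:5]>>[O:4]=[C:1]=[O:2].FC(F)(F)[C:3](=[CH2:7])[O-:5]` and thought that the ketone carbonyl next to C7 would be what makes the step possible at all. The step drawn here, read from left to right, is a loss of carbon dioxide from a beta-keto carboxylate.

Reading the drawing: C1 is the carboxylate carbon with O4 and O2, C7 is the methylene carbon between C1 and C3, and C3 is the ketone carbon, carrying O5 and the trifluoromethyl group. C1-C7 breaks and C1 leaves as carbon dioxide. C7-C3 and C1-O2 rise to double bonds and C3-O5 drops to a single bond. On the right-hand side the negative charge stands on O5.

The forecaster reasoned that the electron pair of C1-C7 would stay on C7 and spread onto the neighbouring carbonyl. It would then land on oxygen and not on a bare carbanion. The forecaster argued that the trifluoromethyl group on C3 would steady the negative charge building on O5 and C7 at the transition state. It thought as well that the ketone would be made more electron-poor and that the enolate should form more readily. Both effects should lower the barrier against an unfluorinated analogue. The continuum was expected to help the reactant carboxylate a bit more than the transition state, and that should keep the barrier from being tiny. From that balance the forecaster inferred a figure for the barrier.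

On geometry, the forecaster assumed that a carbon-carbon cleavage of this kind would reach its transition state after a set stretch beyond the normal bond length. It expected the carboxylate to be bending toward linearity by then, with C7-C3 partly shortened. From that stretch the forecaster judged a value for C1-C7. The forecaster pictured the loss of C1-C7 and the growth of the enolate as equally far along, and it concluded that the transition state would be central.

Now the calculation. The optimised saddle point has a single imaginary frequency of 329i cm-1, and along the path the bonds change in one stage. The path starts with C1-C7 at 1.57 Å at the reactant end of the path and arrives at C1-C7 at 2.31 Å at the transition state. The forecast of 2.10 Å for C1-C7 was 0.21 Å too short.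

How far have things moved at the saddle point? By bond order is meant the Wiberg bond order in the IAO basis, by charge the IAO charge, at B3LYP-D3(BJ)/ma-def2-SVP (with p functions on hydrogen). C1 starts with 0.53 e on C1 at the reactant end of the path and carries 0.64 e on C1 at the transition state. C7 starts with -0.38 e on C7 at the reactant end of the path and carries -0.50 e on C7 at the transition state. The breaking bond stands at a C1-C7 bond order of 0.23, and C1-C7 has covered 76% of the way to its product bond order. The enolate side of the structure has a C7-C3 bond order of 1.45 and a C3-O5 bond order of 1.47. The carbon dioxide side has an O2-C1 bond order of 1.80 and an O4-C1 bond order of 1.80. On the position along the path, the blind forecast that the transition state would be central does not hold: this is a late transition state.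

Energies next. What follows is electronic energy at ωB97M-V/def2-TZVP on geometries from B3LYP-D3(BJ)/ma-def2-SVP (with p functions on hydrogen) in a conductor-like polarizable continuum model of water, with each barrier counted from the reactant at its lowest located minimum, wherever nothing else is named; the geometries were optimised in that medium too. For the step as a whole, the calculation finds a 12.0 kcal/mol reaction energy between the separate, relaxed molecules of the two sides, in electronic energy at ωB97M-V/def2-TZVP//B3LYP-D3(BJ)/ma-def2-SVP (with p functions on hydrogen) in a conductor-like polarizable continuum model of water.

And the climb to the saddle point? With the saddle point and the minima on both sides kept as optimised at B3LYP-D3(BJ)/ma-def2-SVP (with p functions on hydrogen), the barrier in electronic energy above the reactant at its lowest located minimum in a conductor-like polarizable continuum model of water comes to 13.9 kcal/mol at B3LYP-D3(BJ)/ma-def2-SVP (with p functions on hydrogen), 10.6 kcal/mol at B3LYP-D3(BJ)/def2-TZVP, 13.7 kcal/mol at PBE0-D3(BJ)/def2-TZVP, 15.1 kcal/mol at ωB97X-D/def2-TZVP and 15.8 kcal/mol at ωB97M-V/def2-TZVP. The blind forecast of 23.0 kcal/mol for the barrier in electronic energy above the reactant at its lowest located minimum at ωB97M-V/def2-TZVP//B3LYP-D3(BJ)/ma-def2-SVP (with p functions on hydrogen) in a conductor-like polarizable continuum model of water was 7.2 kcal/mol too high.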